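`[CH2:9]=[S+:2][O-:5].OC[C:7]#[CH:6]`

Two bonds have to be made, C9-C7 and O5-C6, in `[CH2:9]=[S+:2][O-:5].OC[C:7]#[CH:6]>>OC[C:7]1=[CH:6][O:5][S:2][CH2:9]1`. The drawing marks none as broken outright: C9-S2, double on the left, drops to a single bond, and C7-C6, triple in the alkyne, is a double bond in the ring on the right. C7 is the alkyne carbon that carries the hydroxymethyl group, and C6 is the terminal one, which ends up joined to O5. The five atoms C7, C6, O5, S2 and C9 make up the new ring of the product.

The step drawn here, read from left to right, is a 1,3-dipolar cycloaddition of a sulfine (a thiocarbonyl oxide) to an alkyne.

At the saddle point the reacting atoms form a ring of five atoms. That saddle point and the minima on both sides were optimised at B3LYP-D3(BJ)/def2-SVP, and each further level in this discussion is a single point on those structures. How high is the barrier on them, and how far does the number differ from level to level? What does the reaction energy come to at each?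

Here the level is B3LYP-D3(BJ)/def2-SVP in the gas phase, energies are told in electronic energy and a barrier is measured from the separated molecules, save where something else is named. For the geometry's own level, the step carries an 11.7 kcal/mol barrier in electronic energy above the separated molecules at B3LYP-D3(BJ)/def2-SVP in the gas phase. Across the whole step the calculation finds a reaction energy that comes to -67.6 kcal/mol in electronic energy between the separate, relaxed molecules of the two sides at B3LYP-D3(BJ)/def2-SVP in the gas phase.

The first single point keeps the basis set and leaves out the dispersion term. The saddle point then lies at a 17.5 kcal/mol barrier in electronic energy above the separated molecules at B3LYP/def2-SVP//B3LYP-D3(BJ)/def2-SVP in the gas phase. The two sides of the step are separated by a reaction energy that comes to -62.3 kcal/mol in electronic energy between the separate, relaxed molecules of the two sides at B3LYP/def2-SVP//B3LYP-D3(BJ)/def2-SVP in the gas phase. Put directly, at B3LYP-D3(BJ)/def2-SVP, in electronic energy, the D3(BJ) dispersion term lowers the barrier, counted from the separated molecules, by 5.8 kcal/mol.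

Next the basis set changes while the dispersion term stays in. These single points yield an 18.8 kcal/mol barrier in electronic energy above the separated molecules at B3LYP-D3(BJ)/def2-TZVP//B3LYP-D3(BJ)/def2-SVP in the gas phase. For the whole step they yield a reaction energy that comes to -48.7 kcal/mol in electronic energy between the separate, relaxed molecules of the two sides at B3LYP-D3(BJ)/def2-TZVP//B3LYP-D3(BJ)/def2-SVP in the gas phase. With B3LYP-D3(BJ)/def2-SVP as the reference, B3LYP-D3(BJ)/def2-TZVP//B3LYP-D3(BJ)/def2-SVP gives a barrier, counted from the separated molecules, that is 7.1 kcal/mol higher, in electronic energy in the gas phase.

Then the functional changes on the original basis set. The calculation arrives at an 11.0 kcal/mol barrier in electronic energy above the separated molecules at PBE0-D3(BJ)/def2-SVP//B3LYP-D3(BJ)/def2-SVP in the gas phase, and the step as a whole comes out with a reaction energy that comes to -75.0 kcal/mol in electronic energy between the separate, relaxed molecules of the two sides at PBE0-D3(BJ)/def2-SVP//B3LYP-D3(BJ)/def2-SVP in the gas phase. With B3LYP-D3(BJ)/def2-SVP as the reference, PBE0-D3(BJ)/def2-SVP//B3LYP-D3(BJ)/def2-SVP moves the barrier, counted from the separated molecules, by no more than 0.7 kcal/mol, in electronic energy in the gas phase: the two values count as about the same.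

The remaining two single points change functional and basis set at once. One of them assigns the step a 21.7 kcal/mol barrier in electronic energy above the separated molecules at M06-2X/def2-TZVP//B3LYP-D3(BJ)/def2-SVP in the gas phase. Its figure for the whole step is a reaction energy that comes to -54.3 kcal/mol in electronic energy between the separate, relaxed molecules of the two sides at M06-2X/def2-TZVP//B3LYP-D3(BJ)/def2-SVP in the gas phase. With B3LYP-D3(BJ)/def2-SVP as the reference, M06-2X/def2-TZVP//B3LYP-D3(BJ)/def2-SVP gives a barrier, counted from the separated molecules, that is 10.0 kcal/mol higher, in electronic energy in the gas phase.

The other assigns an 18.5 kcal/mol barrier in electronic energy above the separated molecules at ωB97X-D/6-311+G(d,p)//B3LYP-D3(BJ)/def2-SVP in the gas phase. Beside it stands a reaction energy that comes to -62.7 kcal/mol in electronic energy between the separate, relaxed molecules of the two sides at ωB97X-D/6-311+G(d,p)//B3LYP-D3(BJ)/def2-SVP in the gas phase. With B3LYP-D3(BJ)/def2-SVP as the reference, ωB97X-D/6-311+G(d,p)//B3LYP-D3(BJ)/def2-SVP gives a barrier, counted from the separated molecules, that is 6.8 kcal/mol higher, in electronic energy in the gas phase.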